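Trust nothing that cannot be read off the drawing, so start there. In the ring of `O=c1o[cH:8][cH:4][cH:5][cH:9]1`, C8 is bonded to the ring oxygen, and C9 stands next to the carbonyl carbon of the ester group. Between them lie C4 and C5, each with one hydrogen. In `C[Se][CH:7]=[CH2:1]`, C7 carries the selenium with its methyl group, and C1 is a bare methylene end. So neither partner has two like ends. The whole change, as drawn: `O=c1o[cH:8][cH:4][cH:5][cH:9]1.C[Se][CH:7]=[CH2:1]>>C[Se][C@H:7]1[C@@H:9]2C(=O)O[C@@H:8]([CH:4]=[CH:5]2)[CH2:1]1`. As drawn, from left to right, this step is a Diels-Alder reaction of a 2-pyrone with an alkene.

Two bonds form, C9-C7 and C8-C1. C7-C1 drops to a single bond, C5-C4 rises to a double bond, and C9-C5 and C4-C8 drop to single bonds. The product as drawn holds a new ring of six carbons, with the ester group bridging it. Selenium stays on C7, and the ring oxygen stays on C8. The drawing is silent on the path and on its cost.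

Any number that comes in needs its terms pinned down: unless something else is named, an energy here is an electronic energy at B3LYP-D3(BJ)/def2-SVP in the gas phase, and a barrier is counted from the complex of the two partners. The bond orders are of Wiberg's kind, in the IAO basis and the charges are IAO charges.

Where along the path does the transition state lie? The transition state comes at 38% of the stretch of the path in which the bonds change. And how do C9-C7 and C8-C1 stand at that spot, checked atom by atom? 38% of the way along the stretch of the path in which the bonds change the electronic energy at B3LYP-D3(BJ)/def2-SVP in the gas phase lies 20.9 kcal/mol above the complex of the two partners; C9-C7 measures 2.64 Å (bond order 0.23), C8-C1 measures 1.93 Å (0.53). How high is the barrier, then, at each of two levels? The calculation gives a 20.9 kcal/mol barrier in electronic energy above the complex of the two partners at B3LYP-D3(BJ)/def2-SVP in the gas phase. Right beside it stands a 24.4 kcal/mol barrier in electronic energy above the complex of the two partners at ωB97M-V/def2-TZVP//B3LYP-D3(BJ)/def2-SVP in the gas phase.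

A sceptic returns now to the ends named at the start: C8 with its ring oxygen, C9 with its carbonyl neighbour, C7 with its selenium, C1 with its hydrogens. Do C9-C7 and C8-C1 change together, or one after the other? Along the path C8-C1 changes before C9-C7. At what point does each bond pass the middle of its change? C8-C1 reaches half of its change at 36% of the stretch of the path in which the bonds change, and C9-C7 reaches half of its change at 61% of that stretch. Which of the two stands further on at the transition state itself? At the transition state, C9-C7 is less advanced than C8-C1. Is the transition state early or late, and by which yardstick? Early or late is judged here by the bond orders: on average the two forming bonds have come 39% of their way at the transition state (early under 40%, late over 60%), which makes it early; the place on the way, in per cent of the stretch, is a second measure. The path runs in one stage.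

Now back to C9 and C7, and to C8 and C1, at a point beyond the top of the climb. How wide is each gap there? 98% of the way along the stretch of the path in which the bonds change the electronic energy at B3LYP-D3(BJ)/def2-SVP in the gas phase lies 10.2 kcal/mol below the complex of the two partners; C9-C7 measures 1.78 Å (bond order 0.86), C8-C1 measures 1.55 Å (0.96). The path goes on beyond the point at 98% of that stretch: the energy there is still 9.6 kcal/mol above the minimum at the product end of the path. Over the whole path the calculation yields a reaction energy in electronic energy between the minima at the two ends of the path at B3LYP-D3(BJ)/def2-SVP in the gas phase that comes to -19.8 kcal/mol.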